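The azomethine ylide `CC(=O)/[CH:2]=[N+:6](/C)[CH2-:9]` carries an acetyl group on C2, a methyl group on N6 and two hydrogens on C9, and a double bond joins C2 to N6. As drawn, N6 bears a formal positive charge and C9 a formal negative charge, and the chain C2, N6, C9 ends in a carbon on either side of the nitrogen. The second reactant, `N#C/[CH:5]=[CH:7]\C#N`, is an alkene: a double bond joins C5 and C7, each of these carbons carries one hydrogen and one cyano group, and the two cyano groups are drawn on the same side of that double bond. The two reactants combine as `CC(=O)/[CH:2]=[N+:6](/C)[CH2-:9].N#C/[CH:5]=[CH:7]\C#N>>CC(=O)[C@H:2]1[N:6](C)[CH2:9][C@@H:7](C#N)[C@H:5]1C#N`.

Two bonds form in this one step, C2-C5 and C9-C7, and each joins an end carbon of the ylide to a carbon of the alkene. C5-C7 drops to a single bond. C5 and C7 bear the same pair of substituents, so exchanging the roles of these two carbons leaves the connectivity of the product unchanged. The product is a pyrrolidine, a five-membered ring of four carbons and one nitrogen. Read round the ring, the atoms run N6, C2, C5, C7, C9 and back to N6. C2 still carries the acetyl group, C5 and C7 each still carry a cyano group, and C9 is now a ring methylene. N6 keeps its methyl group and is a neutral amine nitrogen with three single bonds, and the formal charges of the ylide are gone. The acetyl and cyano groups stand outside the ring, and their multiple bonds are drawn the same on both sides of the arrow. The product as drawn has a defined configuration at three ring carbons, C2, C5 and C7. The saddle point of this step has the exo shape, with the acetyl carbonyl group s-cis to the reacting C2-N6 double bond. What barrier does the step have?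

Each number in a solvent rests on single points at the gas-phase geometries, in electronic energy at B3LYP-D3(BJ)/def2-SVP, and is set against the gas phase; the barrier is counted from the complex of the two partners; up to 0.5 kcal/mol counts as about the same. For this step the calculation gives a barrier of 2.7 kcal/mol in the gas phase. Acetonitrile lowers the barrier by 0.3 kcal/mol in the conductor-like model and lowers it by 0.7 kcal/mol in SMD: the first counts as about the same as in the gas phase. Toluene lowers the barrier by 0.2 kcal/mol in the conductor-like model and lowers it by 0.3 kcal/mol in SMD: both count as about the same as in the gas phase. Acetonitrile and toluene leave the barrier about where the other does, 0.1 kcal/mol apart, both in the conductor-like model. Charges are IAO charges. The labelled atoms are C2, N6 and C9 of the ylide and C5 and C7 of the alkene; at them C2-C5 and C9-C7 form, and C5-C7 drops to a single bond. At the transition state the labelled atoms bear about as much charge, signs aside, as at the reactant end of the path. In every 100 steps computed alike whose labelled atoms bear about as much charge, signs aside, at the transition state, acetonitrile in the conductor-like model lowers the barrier in 51, raises it in 16 and leaves it about the same in 33: this step belongs to the 33 with about the same barrier; in SMD acetonitrile lowers this step's barrier.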